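Of the bonds to make and break in `C[N+:9]([C-:7](C1CCC1)[CH:2]=[CH2:8])=[CH2:4]>>C[N:9]1[C:7](C2CCC2)=[CH:2][CH2:8][CH2:4]1`, one is made: C4-C8 forms, and none breaks. The step drawn here, read from left to right, is a 1,5-electrocyclisation of a C-vinyl azomethine ylide. On the left stands an open chain carrying two formal charges: plus on N9, minus on C7. N9 bears a methyl group and has a double bond to C4, a methylene end with two hydrogens. C7 has no hydrogen; it is bonded to N9, to a cyclobutyl ring through one ring carbon, and to C2. C2 bears one hydrogen and has a double bond to C8, the second methylene end. On the right stands a neutral molecule with a five-membered ring made up of N9, C7, C2, C8 and C4. The new bond joins the two methylene ends, and it is the one connection that the product has and the reactant lacks. What is lost is double-bond character: N9-C4 drops to a single bond, and C2-C8 drops to a single bond. C7-C2 rises to a double bond, the one double bond of the product, and it lies inside the ring. N9 ends with three single bonds, to its methyl group, C7 and C4. The comparison is of electronic energies in the gas phase; by reaction energy is meant the difference between the reactant and the product, each at its lowest located minimum; one set of geometries, optimised at B3LYP-D3(BJ)/def2-SVP, serves both levels. This step's reaction energy is -44.8 kcal/mol at M06-2X/def2-TZVP and -49.3 kcal/mol at ωB97M-V/def2-TZVP; that is a shift of -4.5 kcal/mol. Over 124 counted steps of this class, shifts run from -4.4 kcal/mol to -2.1 kcal/mol in eight cases of ten, with a median of -3.5 kcal/mol; this step, one of those counted, lies under that span. On a further step of the class, take 3.5 kcal/mol off its reaction energy at M06-2X/def2-TZVP to estimate the one at ωB97M-V/def2-TZVP, with a margin of 1.4 kcal/mol, as far as that span reaches from the median; the margin is on the shift between the two levels alone, not on how accurate either level is. On this step: -44.8 kcal/mol less 3.5 kcal/mol gives -48.3 kcal/mol; the value computed at ωB97M-V/def2-TZVP is -49.3 kcal/mol; 1.0 kcal/mol apart, inside the margin; a step beyond the span's end nearer the median can still lie inside the margin, which is the span's longer side.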